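How high is the barrier of the step `N#C[C:6]1=[C:3](c2ccccn2)[O:1][C:9](=[O:5])[C:4]1=[O:10]>>N#C[C:6]([C:3](c1ccccn1)=[O:1])=[C:4]=[O:10].[C-:9]#[O+:5]`, and what does it come to at each of three levels of theory on a single set of optimised structures?

Two bonds have to break, O1-C9 and C9-C4, and no bond forms between atoms that were apart. Both of these bonds end on C9, so C9 leaves the ring with O5 attached, as the carbon monoxide on the right-hand side. The ring of the reactant has five atoms: O1, C3, C6, C4 and C9. C3 carries the pyridyl group, C6 the cyano group, C4 the oxygen O10 and C9 the oxygen O5. The remaining drawn bonds of the ring change as well: O1-C3 rises to a double bond, C4-C6 rises to a double bond, and C6-C3 drops to a single bond; outside the ring, C9-O5 rises to a triple bond. The open chain on the right keeps O1 on C3 and O10 on C4, with C6 between these two carbons.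

As drawn, from left to right, this step is a loss of carbon monoxide from a furan-2,3-dione to an alpha-oxoketene.

What does the path to the saddle point cost, and where do the separated products stand relative to the reactant? How far do these numbers differ from one level to the next?

The saddle point and the minima on both sides were optimised at B3LYP-D3(BJ)/def2-SVP. The other two levels, PBE0-D3(BJ)/def2-SVP and ωB97X-D/def2-SVP, are single points on those geometries. Unless something else is named, barriers are counted from the reactant at its lowest located minimum and given in electronic energy, in the gas phase, at B3LYP-D3(BJ)/def2-SVP.

On the level of the geometry itself, the calculation finds a barrier of 30.7 kcal/mol at B3LYP-D3(BJ)/def2-SVP in the gas phase, in electronic energy, above the reactant at its lowest located minimum. The two sides of the step are separated by a reaction energy of 23.8 kcal/mol at B3LYP-D3(BJ)/def2-SVP in the gas phase, in electronic energy, between the separate, relaxed molecules of the two sides.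

The next level in turn yields a barrier of 37.4 kcal/mol at PBE0-D3(BJ)/def2-SVP//B3LYP-D3(BJ)/def2-SVP in the gas phase, in electronic energy, above the reactant at its lowest located minimum. For the two sides of the step it has a reaction energy of 31.4 kcal/mol at PBE0-D3(BJ)/def2-SVP//B3LYP-D3(BJ)/def2-SVP in the gas phase, in electronic energy, between the separate, relaxed molecules of the two sides. With B3LYP-D3(BJ)/def2-SVP as the reference, PBE0-D3(BJ)/def2-SVP//B3LYP-D3(BJ)/def2-SVP gives a barrier, counted from the reactant at its lowest located minimum, that is 6.7 kcal/mol higher, in electronic energy in the gas phase.

The remaining level brings a barrier of 34.6 kcal/mol at ωB97X-D/def2-SVP//B3LYP-D3(BJ)/def2-SVP in the gas phase, in electronic energy, above the reactant at its lowest located minimum. Its figure for the two sides of the step is a reaction energy of 23.5 kcal/mol at ωB97X-D/def2-SVP//B3LYP-D3(BJ)/def2-SVP in the gas phase, in electronic energy, between the separate, relaxed molecules of the two sides. With B3LYP-D3(BJ)/def2-SVP as the reference, ωB97X-D/def2-SVP//B3LYP-D3(BJ)/def2-SVP gives a barrier, counted from the reactant at its lowest located minimum, that is 3.9 kcal/mol higher, in electronic energy in the gas phase. Outside that comparison, ωB97M-V/def2-TZVP, which benchmarks usually find more accurate, gives this step a barrier of 28.8 kcal/mol and a reaction energy of +14.9 kcal/mol on the same geometries.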